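What could the forecaster see, and what not? It saw the drawn structures, the list of changing bonds and the setting of the calculation. It saw no length, no bond order and no energy.

What do the structures say? The reactants are `C[C:8](C)=[NH+:2][O-:9]` and `C[CH2:6][CH:4]=O`, and the product is the single molecule `C[C:8](C)([NH:2][O:9][CH:4]=O)[CH2:6]C`. C8 carries two methyl groups and is double-bonded to N2, which bears a formal positive charge beside the negative O9. C6 is the methylene carbon of the aldehyde, and C4 is its formyl carbon. Between reactants and product, C8-C6 forms, C4-O9 forms, and C6-C4 breaks. C8-N2 drops to a single bond. The reacting atoms C8, N2, O9, C4 and C6 make a ring of five atoms at the transition state.

How did the forecaster reason toward a barrier? The forecaster reasoned that a carbon-carbon single bond offers no low-lying orbital to accept electrons. It expected the migrating carbon to bridge its old and new partners as a five-coordinate centre, and it expected this to be costly. The forecaster thought that an electrophilic formyl carbon and an iminium-like acceptor carbon would ease the cost somewhat. It also expected the making of a quaternary centre to weigh against the step. The climb was therefore expected to be very high.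

What did it expect of the geometry? The forecaster judged the bonding of oxygen to the formyl carbon to be the polar, easy component, so its distance should be close to bonding. The forecaster pictured the ethyl carbon as detached from one carbon and still distant from the other. With one bond advanced and one long, the transition state as a whole was expected to be central.

Bond orders (Wiberg, IAO basis) and IAO charges are ours, at B3LYP-D3(BJ)/def2-SVP on the geometries of the RGD1 data set. The saddle point and the energies are that set's own: electronic energies at B3LYP-D3/TZVP in the gas phase, each side as the set optimised it, each molecule on its own. The set assigned the saddle point to this reaction with a trained classifier, and it reports no path followed from it at a DFT level.

How long is the new carbon-oxygen bond at the saddle point? The optimised structure has C4-O9 measuring 1.53 Å at the transition state. On this distance: the forecast of 1.60 Å for C4-O9 was 0.07 Å too long, which counts as a hit.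

And the new carbon-carbon contact? In the same structure one finds C8-C6 measuring 2.54 Å. The forecast of 2.35 Å for C8-C6 was 0.19 Å too short. The breaking bond appears as C6-C4 measuring 2.14 Å.

How do the two forming bonds compare in bond order? The bond order of C4-O9 at the transition state, 0.75, is larger than that of C8-C6, 0.29. In shares of the change, C4-O9 has made 65% of its change in bond order at the transition state, and C8-C6 has made 30% of its change in bond order. For the breaking bond, C6-C4 has made 55% of its change in bond order.

Where does the transition state stand as a whole? On average the three forming and breaking bonds stand at 50% of their change in bond order. As to its position, the blind forecast that the transition state would be central holds: the transition state is central.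

What do the energies look like? The calculation gives a reaction energy that comes to -24.2 kcal/mol. For the way back it has a reverse barrier above the product that comes to 80.0 kcal/mol. The forward climb comes out as a barrier above the separate reactants that comes to 55.9 kcal/mol. For that height, the blind forecast of 80.0 kcal/mol for the barrier was 24.1 kcal/mol too high.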